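Notes to self on this one step. Groups at the reacting atoms, read straight off the drawn reactant, `CC(C)C[n:7]1[n:2][c:9](-c2ccccc2)[o:5][c:1]1=O`: N7 carries an isobutyl group, joined through its methylene carbon. C9 carries a phenyl group, joined directly through a ring carbon. C1 carries a carbonyl oxygen outside the ring. N2 and O5 carry no substituent; each has just its two ring neighbours. The whole step as drawn: `CC(C)C[n:7]1[n:2][c:9](-c2ccccc2)[o:5][c:1]1=O>>CC(C)C[N-:7][N+:2]#[C:9]c1ccccc1.O=[C:1]=[O:5]`. As drawn, from left to right, this step is a loss of carbon dioxide from a 1,3,4-oxadiazol-2(3H)-one to a nitrile imine.

Now the atom walk. The heterocycle of the reactant is five-membered. Going round it gives N7, N2, C9, O5, C1, and back to N7. The drawing has a double bond between C9 and N2 inside the ring and no formal charges anywhere.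

Two bonds break in this step: C9-O5 and N7-C1. No new connection between atoms appears, since every pair of atoms joined in the products is already joined in the reactant. Cutting these two bonds opens the ring at two places and splits the molecule into two fragments.

One fragment holds C1, O5 and the carbonyl oxygen: `O=[C:1]=[O:5]`, with C1 between its two oxygens. C1-O5 rises to a double bond. C1 ends with just those two oxygen neighbours, and O5 with C1 alone.

The other fragment holds N7, N2 and C9 as an open chain of three atoms: `CC(C)C[N-:7][N+:2]#[C:9]c1ccccc1`. The isobutyl group stays on N7 and the phenyl group stays on C9. C9-N2 stands as a triple bond in this fragment. As drawn, N2 bears a formal positive charge and N7 a formal negative charge, and the fragment is neutral overall. N7 has two neighbours here, N2 and the methylene carbon. C9 also has two, N2 and the phenyl carbon.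

The bonds of the phenyl ring and of the isobutyl chain stand outside the list of bonds that change. So the step comes down to the five ring atoms and the carbonyl oxygen.

Questions for the path: what do C9-O5 and N7-C1 look like at the saddle point, and where does this step stand among the others of its class?

At B3LYP-D3(BJ)/def2-SVP in the gas phase: electronic energies, counted from the minimum at the reactant end of the path; a bond's progress is the share made of its change in Wiberg bond order between the path's two ends. The barrier comes to 54.0 kcal/mol, the reaction energy to +42.6 kcal/mol. The saddle point has C9-O5 at 2.48 Å (bond order 0.11) and N7-C1 at 1.66 Å (bond order 0.63). The 44 steps of its class, computed alike, have a median of 70% for how far the two breaking bonds have come at the saddle point, and eight of ten lie between 68% and 70%; here it is 68% on the mean: this step lies at the lower edge of that span, within a point of its end. Halved at the median of their reaction energies, +37.1 kcal/mol, these steps show a median of 70% at the saddle points of the less uphill half and of 70% in the other half: within a point of each other: in this class the two halves do not part; this step is of the more uphill half. Beside two other classes computed alike, from the most downhill on, each with its median reaction energy and the median of how far the bonds have come at its saddle points: a gas-phase insertion of a singlet carbene into the O-H bond of a single alcohol molecule, 31 steps: -60.7 kcal/mol, 59%; a transfer of two hydrogens from an amine borane to a carbonyl group, 148 steps: -16.1 kcal/mol, 38%; this step's class, 44 steps: +37.1 kcal/mol, 70%. Over the steps of this step's class the bond in C9-O5's place is the further along at the saddle point in 98 of every 100, the one in N7-C1's place in 0; in 2 the two are level or no call can be made; in this step C9-O5 is the further along. A next step of this step's class has 2 points to allow for around the class's median: eight of ten or more of its steps keep within that.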